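A: On seeing `[H]/N=C1/C[N:7]=[CH:6][N:3]=[C:5]1C` and `[H]/N=C1/C[N:7]2[CH:6]=[N:3][C:5]12C`, the forecaster thought of a ring closure. It reasoned that the four atoms N7, C6, N3 and C5 make up a conjugated chain whose two ends would join.

B: What do the drawn structures themselves say?

A: The reactant is a six-membered ring. C5 carries the methyl group and is doubly bonded to N3, and C6 is doubly bonded to N7. In the product C5-N7 is a new bond across the ring, so two four-membered rings share it. C5-N3 drops to a single bond, C6-N3 rises to a double bond, and C6-N7 drops to a single bond.

B: How did the forecaster get from there to a barrier?

A: The forecaster argued that both ends of the chain are tied into the same ring. It reasoned that the closure would therefore be forced into the electronically disfavoured mode for four electrons. From that the forecaster expected a very high barrier, of the kind it thought typical for forbidden closures to small bicycles.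

B: And the look of the transition state?

A: The forecaster judged that the product would lose conjugation and lie well above the reactant. It reasoned that the saddle point should then look like the bicyclic product, that is, late. It also expected the forming bond to be already fairly short there.

B: Then to the geometry. How long is the new bond at the saddle point?

A: The reacting atoms form a ring of four atoms there, and the optimised structure has C5-N7 at 2.13 Å at the transition state, against C5-N7 at 1.53 Å at the product end of the path. On that distance: the blind forecast of 2.00 Å for C5-N7 at the transition state was 0.13 Å too short, which counts as a hit.

B: How far has the bonding come? State the convention as well.

A: For the convention, bond orders are Wiberg bond orders in the IAO basis and charges are IAO charges, at B3LYP-D3(BJ)/def2-SVP. The saddle point shows C5-N7 with a bond order of 0.32 at the transition state, and C5-N7 has covered 28% of the way to its product bond order. Around the chain stand C5-N3 with a bond order of 1.25, C6-N3 with a bond order of 1.50 and C6-N7 with a bond order of 1.33.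

B: And the charges at the two ends?

A: The calculation puts 0.17 e on C5 at the reactant end of the path and -0.27 e on N7. At the saddle point it has 0.33 e on C5 at the transition state and -0.47 e on N7.

B: Where on the path does that place the saddle point?

A: The path runs in one stage. The blind forecast that the transition state would be late does not hold: the transition state is early.

B: Now the energies. Which convention applies?

A: What follows is electronic energy at ωB97M-V/def2-TZVP on geometries from B3LYP-D3(BJ)/def2-SVP in the gas phase wherever nothing else is named, with each barrier counted from the minimum at the reactant end of the path. The step comes with a reaction energy of 36.2 kcal/mol in electronic energy between the minima at the two ends of the path at ωB97M-V/def2-TZVP//B3LYP-D3(BJ)/def2-SVP in the gas phase.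

B: How high is the climb, and do the methods differ?

A: Two other functionals give a barrier of 73.4 kcal/mol in electronic energy above the minimum at the reactant end of the path at B3LYP-D3(BJ)/def2-SVP in the gas phase and a barrier of 73.3 kcal/mol in electronic energy above the minimum at the reactant end of the path at M06-2X/def2-TZVP//B3LYP-D3(BJ)/def2-SVP in the gas phase. The reference method yields a barrier of 70.5 kcal/mol in electronic energy above the minimum at the reactant end of the path at ωB97M-V/def2-TZVP//B3LYP-D3(BJ)/def2-SVP in the gas phase.

B: And the height the forecaster named?

A: The blind forecast of 55.0 kcal/mol for the barrier in electronic energy above the minimum at the reactant end of the path at ωB97M-V/def2-TZVP//B3LYP-D3(BJ)/def2-SVP in the gas phase was 15.5 kcal/mol too low.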